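Bonds first, and here is the step: `[Au+:2]<-1(<-[P:3](C(C)(C)C)(C)C(C)(C)C)<-[C:4](C)#[C:1]1c1ccc(cc1[NH2:5])-c1cc(cc2S(=O)(NCNc12)=O)Cl>>[Au:2]([C:1]1c2c([NH2+:5][C:4]=1C)cc(-c1c3NCNS(=O)(=O)c3cc(c1)Cl)cc2)<-[P:3](C(C)(C)C)(C(C)(C)C)C`

In the drawing C4-N5 forms while Au2-C4 breaks. What happens here is the closure of a five-membered ring by a neighbouring heteroatom on a gold-bound alkyne. Arrows in the drawing mark ligand atoms that lend electrons to the metal, and neighbouring carbons with arrows are held side-on as one unit. A neural network potential named OrbMol v2 supplied both energies and geometries. At the start Au2 carries di-tert-butylmethylphosphine. Au2 sits on the C1-C4 triple bond, C4 carries a methyl group, and C1 carries an aryl ring with the amino group N5 on the neighbouring ring carbon. That aryl ring also bears a second aryl ring, which is fused to a ring holding a sulfonyl group and carries a chloro group. The system carries one positive charge in all, and the counterion was left out.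

The forecaster had the drawing, the kind of step, the method and a note on the starting form, but no number. The forecaster reasoned that the strongly donating phosphine left the gold a moderate electrophile, and that its tert-butyl groups sat away from the ring-forming region and mattered little. It judged that ring formation needed the gold to slide from C4 onto C1 as N5 attacked C4, and that the tether forced the alkyne to bend hard. It reasoned that the aryl group with its amino substituent favoured positive charge at C1, which worked against that slide, though the methyl on C4 helped a little, and it judged the aniline nitrogen only a modest nucleophile, its electrons partly shared with the ring. It expected these factors to add up to a moderate barrier, with a central to slightly late saddle point and the gold largely shifted onto C1. For the end point, the forecaster weighed the new carbon-nitrogen bond, the strong vinyl gold bond and the new ring against lost aniline conjugation and a charge left on a crowded ammonium nitrogen with nothing around to stabilise it, and settled on moderate exothermicity.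

Now the calculation. OrbMol v2 was fitted to ωB97M-V/def2-TZVPD; a small network trained at that level on like steps corrected its electronic energies. The electronic energies hold no zero-point energy. Counting starts at the first minimum, with gas-phase electronic energy. The step begins with a climb of 15.8 kcal/mol to the saddle point. The barrier comes from one initial conformer. The guess of 13.0 kcal/mol for the barrier ended up 2.8 kcal/mol too low. The step ends 4.4 kcal/mol below its start. The guess of -7.0 kcal/mol for end minus start lay 2.6 kcal/mol too low. The profile also gives a return barrier of 20.2 kcal/mol.

Now the geometry. At the saddle point C4-N5 is 2.31 Å, in the second minimum 1.52 Å. The guess of 2.02 Å for C4-N5 at the transition state turned out 0.29 Å too short. Au2-C4 moves from 2.31 Å in the first minimum to 2.72 Å at the transition state and to 3.06 Å in the second minimum. For Au2-C4 in the transition structure the forecast was 2.65 Å, 0.07 Å too short. In the first minimum Au2-C1 is 2.30 Å, at the saddle point 2.11 Å, in the second minimum 2.07 Å. C1-C4 stands at 1.26 Å in the transition state, against 1.22 Å in the first minimum and 1.33 Å in the second minimum. The angle Au2-C1-C4 reads 105° in the transition structure, against 75° in the first minimum and 127° in the second minimum. The angle P3-Au2-C1 is 176° at the saddle point and 179° in the second minimum. The remaining steps of the cycle were left out.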